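Here is the step as drawn: `COC(=O)[c:3]1o[cH:8][cH:6][cH:7]1.c1coc([CH:2]=[O:9])n1>>COC(=O)[C@@:3]12O[C@@H:8]([CH:6]=[CH:7]1)[O:9][C@H:2]2c1ncco1`. I begin with what sits where. The ester group stands on C3, right next to the ring oxygen of the furan. C8 lies on the other side of that oxygen and bears a hydrogen. C2 is the aldehyde carbon, and an oxazole ring sits on it. O9 is its carbonyl oxygen. Partner A is `COC(=O)[c:3]1[cH:7][cH:6][cH:8]o1`, which bears C3, C6, C7 and C8, and partner B is `[O:9]=[CH:2]c1ncco1`, which bears C2 and O9. As drawn, from left to right, this step is a hetero-Diels-Alder reaction of a diene with a heterodienophile.

Now I pair up the ends. Two bonds form: C3-C2 and C8-O9. C2-O9 drops to a single bond. C3-C7 and C6-C8 drop to single bonds. C7-C6 rises to a double bond. The furan oxygen stays bonded to both C3 and C8, so it ends up as a bridge. The ester group and the oxazole ring end up on neighbouring carbons, C3 and C2.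

That leaves three questions. Does one new bond run ahead of the other? Which partner gives up electrons? Where between the two ends does the crossing point lie? I take them in turn.

I go to the transition state. The optimised structure has C3-C2 at 1.98 Å and C8-O9 at 1.80 Å at the transition state. It has a single imaginary frequency of 572i cm-1. The reacting atoms form a ring of six atoms there, and the shape is endo. I want one scale for a carbon-carbon and a carbon-oxygen bond. By bond order is meant the Wiberg bond order in the IAO basis, by charge the IAO charge, at B3LYP-D3(BJ)/def2-SVP. The bond order of C3-C2 at the transition state, 0.51, and that of C8-O9, 0.51, are about the same. At the transition state, C3-C2 and C8-O9 are about equally far along. Along the path C3-C2 and C8-O9 change together, and along the path the bonds change in one stage.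

How far along is this point? The two forming bonds have made 57% of their change in bond order on average at the transition state. The transition state is central.

Next, the electrons. Partner A has given up 0.25 e of charge at the transition state, and partner B has taken up 0.25 e of charge at the transition state. I turn to the orbitals. The gap from the HOMO of partner A to the LUMO of partner B at B3LYP-D3(BJ)/def2-SVP, 4.4 eV, is smaller than the gap from the HOMO of partner B to the LUMO of partner A at B3LYP-D3(BJ)/def2-SVP, 6.3 eV. What do the atoms show? On C2 I note 0.23 e on C2 at the reactant end of the path, then 0.10 e on C2 at the transition state. On C8 I note 0.05 e on C8 at the reactant end of the path, then 0.21 e on C8 at the transition state.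

Now the height of the crossing. The level is ωB97M-V/def2-TZVP//B3LYP-D3(BJ)/def2-SVP in the gas phase, the energies are given in free energy (harmonic, 1 M) and a barrier is counted from the separated molecules, unless something else is named. For the climb, the calculation gives a 35.1 kcal/mol barrier in free energy (harmonic, 1 M) above the separated molecules at ωB97M-V/def2-TZVP//B3LYP-D3(BJ)/def2-SVP in the gas phase.

Where does the step end? It closes with an 18.8 kcal/mol reaction energy in free energy (harmonic, 1 M) between the separate, relaxed molecules of the two sides at ωB97M-V/def2-TZVP//B3LYP-D3(BJ)/def2-SVP in the gas phase.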